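Let us begin with what the forecaster had on its board: the structures, the bonds that change, the level and the medium, and no number at all from the calculation. We write the same thing up here: `COC(=O)[C@@:8]12[C@@H](SC)C[C@@H:2]([CH:3]=[CH:7]1)[O:4][C:1]2=O>>COC(=O)[C:8]1=[CH:7][CH:3]=[CH:2]C[C@@H]1SC.O=[C:1]=[O:4]`. The step drawn here, read from left to right, is a retro-Diels-Alder loss of carbon dioxide from the bicyclic adduct of a 2-pyrone and an alkene.

Read the left side slowly. The carbocycle is a six-membered ring. A lactone bridge spans it: C1 carries the carbonyl oxygen and is bonded to C8, and O4 links C1 to C2. C8 also bears the ester group, and the neighbouring ring carbon bears a methylthio group. C3 and C7 are joined by the ring double bond. Reading across to the right side, C8-C1 and C2-O4 break, and C1 leaves with O4 and its carbonyl oxygen as carbon dioxide. C8-C7 rises to a double bond, C3-C2 rises to a double bond, O4-C1 rises to a double bond, and C7-C3 drops to a single bond. The right side shows a conjugated diene in the ring, with the ester group still on C8.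

What would someone reason from this alone? The forecaster reasoned that the new cumulated pi system of carbon dioxide and its entropy term should drive the step. The forecaster thought the barrier should be eased by that, and it guessed a value from there. Then the timing. The forecaster argued that the ester group would make C8 a poor site for positive charge and a good one for negative charge. The forecaster pictured a polar extreme with C2-O4 stretched, and it judged that a carboxylate-like fragment on C8 with an allylic cation over C2, C3 and C7 would be easier to bear than an acylium-like fragment. It expected C2-O4 to be stretched somewhat further than C8-C1. The forecaster guessed a length for each bond from ordinary single-bond lengths, and it concluded that the transition state would be central.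

Now to the calculation and the saddle point it locates. The optimised structure has a single imaginary frequency of 552i cm-1. Take the carbon-carbon bond. The computed path runs from C8-C1 at 1.55 Å at the reactant end of the path to C8-C1 at 1.85 Å at the transition state. The forecast of 2.05 Å for C8-C1 was 0.20 Å too long. Now the carbon-oxygen bond. Its stretch goes from C2-O4 at 1.46 Å at the reactant end of the path to C2-O4 at 2.11 Å at the transition state. The forecast of 2.15 Å for C2-O4 was 0.04 Å too long, which counts as a hit.

For a second measure beside the lengths, by bond order is meant the Wiberg bond order in the IAO basis, by charge the IAO charge, at B3LYP-D3(BJ)/def2-SVP. The calculation has a bond order of 0.54 for C8-C1 at the transition state and a bond order of 0.29 for C2-O4. In the ring we find a bond order of 1.22 for C8-C7, a bond order of 1.38 for C3-C2 and a bond order of 1.50 for C7-C3. The departing fragment carries a bond order of 1.52 for O4-C1. C8-C1 has covered 40% of the way to its product bond order, and C2-O4 has covered 67% of the way to its product bond order. The two breaking bonds have made 54% of their change in bond order on average. The blind forecast that the transition state would be central holds: the saddle point is central. As for the sequence, along the path C2-O4 changes before C8-C1, and along the path the bonds change in one stage. Turning to the motion at the saddle point, C8-C1 makes up 63% of the stretching of the two breaking bonds in the imaginary mode, and C2-O4 makes up 37% of the stretching of the two breaking bonds in the imaginary mode.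

Now the energies. Energies are given in free energy (low modes after Grimme, 1 atm) at ωB97M-V/def2-TZVP//B3LYP-D3(BJ)/def2-SVP in the gas phase, unless something else is named, and a barrier is counted from the minimum at the reactant end of the path. For the step as a whole, the calculation arrives at a reaction energy in free energy (low modes after Grimme, 1 atm) between the minima at the two ends of the path at ωB97M-V/def2-TZVP//B3LYP-D3(BJ)/def2-SVP in the gas phase that comes to -15.9 kcal/mol. What does a surrounding continuum do to the climb? Going from the gas phase to a conductor-like polarizable continuum model of acetonitrile at B3LYP-D3(BJ)/def2-SVP, in electronic energy, lowers the barrier, counted from the reactant at its lowest located minimum, by 1.5 kcal/mol. Going from the gas phase to a conductor-like polarizable continuum model of toluene at B3LYP-D3(BJ)/def2-SVP, in electronic energy, moves the barrier, counted from the reactant at its lowest located minimum, by 0.7 kcal/mol, which counts as about the same.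

Now the height of the barrier across the methods, with the one we have been using at the end. In the calculation, the barrier in free energy (low modes after Grimme, 1 atm) above the minimum at the reactant end of the path in the gas phase, always with the saddle point and the minima on both sides as optimised at B3LYP-D3(BJ)/def2-SVP, comes to 25.5 kcal/mol at B3LYP-D3(BJ)/def2-SVP, 34.6 kcal/mol at M06-2X/6-31G(d), 29.5 kcal/mol at PBE0-D3(BJ)/def2-TZVP, 32.7 kcal/mol at ωB97X-D/def2-SVP and 32.8 kcal/mol at ωB97M-V/def2-TZVP. The blind forecast of 28.0 kcal/mol for the barrier in free energy (low modes after Grimme, 1 atm) above the minimum at the reactant end of the path at ωB97M-V/def2-TZVP//B3LYP-D3(BJ)/def2-SVP in the gas phase was 4.8 kcal/mol too low.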